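`C[C:2]1=[C:8](c2cccc(Cl)c2)[C@H:5]2CC[C@@H:3]1[C:4]2=[O:1]`

The bonds to break are C5-C4 and C3-C4, both to the carbonyl carbon C4, in `C[C:2]1=[C:8](c2cccc(Cl)c2)[C@H:5]2CC[C@@H:3]1[C:4]2=[O:1]>>C[C:2]1=[CH:3]CC[CH:5]=[C:8]1c1cccc(Cl)c1.[C-:4]#[O+:1]`, and no bond forms between atoms that were apart. The starting material is a ketone in which the carbonyl carbon C4 is a one-atom link between C3 and C5. Each of those two ring carbons carries one hydrogen. On one side they are joined by two methylene groups, and on the other by C2 and C8, which share a carbon-carbon double bond. C2 is the direct neighbour of C3 and bears a methyl group. C8 is the direct neighbour of C5 and bears a phenyl ring with a chlorine meta to the point of attachment. As the link departs, C5-C8 rises to a double bond, C2-C3 rises to a double bond, and C8-C2 drops to a single bond. C4 leaves with O1 as carbon monoxide, a small neutral molecule drawn with a triple bond and a formal charge on each atom. The organic product is a diene with a six-membered ring, and its two double bonds are now C5-C8 and C2-C3.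

We have computed 53 reactions of this reaction's class ourselves and counted them into a card (the numbers of one class's reactions, counted together); as drawn, each of them is a cheletropic loss of carbon monoxide from a cyclic ketone to a diene; they all start from a norborn-2-en-7-one with hydrogen or a methoxy, methoxycarbonyl, methyl, phenyl or trifluoromethyl group on a double-bond carbon of the ring; they have 14 to 20 non-hydrogen atoms in all. Among the card's reactions the group on the other double-bond carbon changes. All energies here are electronic, at ωB97M-V/def2-TZVP//B3LYP-D3(BJ)/def2-SVP in the gas phase, and a barrier is measured from the minimum at the reactant end of the path. The card's barriers have a median of 37.9 kcal/mol; eight of ten lie between 36.0 kcal/mol and 39.9 kcal/mol. Tried on its own members, each left out in turn, the median of the others misses the calculated barrier by 1.2 kcal/mol on the mean; 81% of these estimates lie within two kcal/mol. Estimated from the other members alone, this reaction's barrier is 37.9 kcal/mol. The calculation on this reaction itself puts the barrier at 39.1 kcal/mol. Of the card's barriers eight in ten fill a range, and this one lies inside it. 1.2 kcal/mol too low: so the estimate came out, a miss about as large as the card's mean error of 1.2 kcal/mol. Of the two breaking bonds the card counts, in each reaction, the shorter and the longer; at the saddle point, the shorter breaking bond (C5-C4 here) measures 2.03 Å to 2.10 Å in eight of ten of the card's reactions, 2.07 Å by the card's estimate and 2.04 Å in the calculation; the longer breaking bond (C3-C4 here) measures 2.11 Å to 2.23 Å in eight of ten of the card's reactions, 2.14 Å by the card's estimate and 2.16 Å in the calculation.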